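`CC(C)[CH:5]=[C:2]=O.Fc1cc(F)cc([CH:9]=[O:7])c1`

The bonds to make and to change carry the labels C5, C2, C9 and O7 in the drawn reaction: `CC(C)[CH:5]=[C:2]=O.Fc1cc(F)cc([CH:9]=[O:7])c1>>CC(C)[C@@H:5]1[C:2](=O)[O:7][C@H:9]1c1cc(F)cc(F)c1`. The step drawn here, read from left to right, is a [2+2] cycloaddition of a ketene with a carbonyl compound to a beta-lactone. The left-hand molecule is a ketene. C5 bears one hydrogen and an isopropyl group and is doubly bonded to C2, and C2 is doubly bonded in turn to an oxygen that carries no label. The right-hand molecule is an aromatic aldehyde. C9 bears one hydrogen and a benzene ring and is doubly bonded to O7. That benzene ring carries two fluorine atoms, each meta to the ring carbon that holds C9, and the two fluorines are meta to each other as well. Neither molecule has a stereocentre as drawn.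

Two bonds form. C5-C9 joins the ketene carbon that holds the isopropyl group to the aldehyde carbon. C2-O7 joins the ketene carbon that holds the unlabelled oxygen to the aldehyde oxygen. Two drawn double bonds change in the same step: C5-C2 drops to a single bond, and C9-O7 drops to a single bond. Nothing is cut loose as drawn, and every atom keeps the neighbours it came with. The isopropyl group stays on C5 and the difluorinated benzene ring stays on C9.

What is new in the product is a four-membered ring, closed through C5, C2, O7 and C9. C2 now bears the ring oxygen O7 as well as its doubly bonded oxygen, and C5 and C9 are now stereocentres, each drawn with a defined configuration.

In this class two molecules meet at the saddle point; level, geometries and harmonic frequencies: B3LYP-D3(BJ)/def2-SVP, gas phase; both barriers count from the separated molecules. The energy that vibrations keep at absolute zero, the zero-point energy, differs between starting point and saddle point: that difference is added. In electronic energy 16.4 kcal/mol, with zero-point energy 17.7 kcal/mol: this reaction's correction comes to +1.3 kcal/mol. 380 reactions counted for the class: a median correction of +1.6 kcal/mol, four in five between +1.2 kcal/mol and +1.9 kcal/mol. What to try on a further reaction of the class: add 1.6 kcal/mol, allow a margin of 0.4 kcal/mol; at least four cases in five stayed inside that. Here: 18.0 kcal/mol by the sum, 17.7 kcal/mol by the calculation: 0.3 kcal/mol apart, inside the margin.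

How often such an estimate holds was counted on some computed cases of the class; for further cases it may hold less often.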